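A: Looking at `O=[N+]([O-])c1ccc([C@@H:7]([CH:2]=[CH2:8])[O:1][C:6]#[N:9])cc1>>O=[N+]([O-])c1ccc(/[CH:7]=[CH:2]\[CH2:8][N:9]=[C:6]=[O:1])cc1` the forecaster thought that O1, C6, N9, C8, C2 and C7 would form one cyclic array.

B: Read the drawing for me. What is joined to what, and which bonds change?

A: C7 carries the nitrophenyl ring, the vinyl group C2-C8 and the oxygen O1. O1 is joined to C6, and C6 is triply bonded to N9. The nitro group stands para to C7 on the ring. N9-C8 forms and O1-C7 breaks. C2-C8 drops to a single bond and C7-C2 rises to a double bond. C6-O1 rises to a double bond too, while the triple bond N9-C6 becomes a double bond. In the product, C8 is a methylene end joined to nitrogen.

B: The step drawn here, read from left to right, is a [3,3]-sigmatropic rearrangement of an allylic cyanate or thiocyanate to an isocyanate or isothiocyanate. What did the forecaster make of the driving force?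

A: The forecaster reasoned that an isocyanate would be far more stable than a cyanate. The new double bond at C7 was expected to be conjugated with the ring, so the step should be strongly exothermic.

B: What should that do to the transition state?

A: The forecaster inferred that it should resemble the reactant more than the product. Its position along the path was expected to be early.

B: And the two bonds that form and break?

A: The breaking carbon-oxygen bond was expected to be moderately stretched. The forming nitrogen-carbon bond should be still quite long, and somewhat longer than the breaking one. The forecaster reasoned that the cyanate oxygen would be a good internal leaving end. It expected benzylic C7 to help the bond breaking run somewhat ahead of the bond formation.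

B: What about the height of the barrier?

A: The forecaster argued that the para nitro group should slightly disfavour positive charge at C7. That should counteract the benzylic stabilisation and keep the barrier from being unusually low. The rearrangement was still expected to be intrinsically easy, so the barrier should stay below typical all-carbon sigmatropic barriers.

B: Now the calculation, starting from what its energies mean.

A: The level is ωB97M-V/def2-TZVP//B3LYP-D3(BJ)/def2-SVP in the gas phase and the energies are given in electronic energy, unless something else is named; a barrier is counted from the reactant at its lowest located minimum.

B: How high is the climb?

A: The calculation arrives at an 18.2 kcal/mol barrier in electronic energy above the reactant at its lowest located minimum at ωB97M-V/def2-TZVP//B3LYP-D3(BJ)/def2-SVP in the gas phase. The blind forecast of 23.0 kcal/mol for the barrier in electronic energy above the reactant at its lowest located minimum at ωB97M-V/def2-TZVP//B3LYP-D3(BJ)/def2-SVP in the gas phase lies 4.8 kcal/mol over the calculated value.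

B: And across the whole step?

A: Between the two sides lies a reaction energy in electronic energy between the separate, relaxed molecules of the two sides at ωB97M-V/def2-TZVP//B3LYP-D3(BJ)/def2-SVP in the gas phase that comes to -28.1 kcal/mol.

B: What does the saddle point look like?

A: It has a single imaginary frequency of 229i cm-1, and the path has a single stage.

B: Take the breaking bond.

A: The bond runs from O1-C7 at 1.48 Å at the reactant end of the path to O1-C7 at 2.02 Å at the transition state. The forecast of 2.02 Å for O1-C7 is exactly the calculated value and counts as a hit.

B: And the forming one?

A: For this bond the calculation has N9-C8 at 1.44 Å at the product end of the path and N9-C8 at 2.55 Å at the transition state. The forecast of 2.25 Å for N9-C8 is 0.30 Å shorter than the calculated value.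

B: Lengths aside, how do the bonds stand by order?

A: By bond order is meant the Wiberg bond order in the IAO basis, by charge the IAO charge, at B3LYP-D3(BJ)/def2-SVP. The optimised structure has O1-C7 with a bond order of 0.35 at the transition state and N9-C8 with a bond order of 0.14. Alongside them stand C6-O1 with a bond order of 1.48 and C7-C2 with a bond order of 1.30. Beside those come N9-C6 with a bond order of 2.43 and C2-C8 with a bond order of 1.65.

B: How far along are the two bonds that form and break?

A: O1-C7 stands at 59% of its change in bond order, and N9-C8 stands at 14% of its change in bond order. In the motion across the saddle, O1-C7 makes up 53% of the stretching of the two forming and breaking bonds in the imaginary mode, and N9-C8 makes up 47% of the stretching of the two forming and breaking bonds in the imaginary mode.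

B: And the sequence?

A: Along the path N9-C8 lags behind O1-C7, with a synchronicity of 0.38 at the transition state.

B: Where on the path does that put the saddle point?

A: On average the two forming and breaking bonds stand at 36% of their change in bond order at the transition state. The blind forecast that the transition state would be early holds: the saddle point is early.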